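`C[Se@@:1](=[O:7])[CH:2]1CC(C(F)F)(C(F)F)[CH2:6]1`

The ring of five reacting atoms at the saddle point, Se1, O7, H6, C6 and C2, belongs to the step `C[Se@@:1](=[O:7])[CH:2]1CC(C(F)F)(C(F)F)[CH2:6]1>>C[Se:1][OH:7].FC(F)C1(C(F)F)C[CH:2]=[CH:6]1`. Reading the left side, Se1 carries a methyl group, O7 and C2. C2 is a member of a four-membered carbon ring, and its neighbour C6 carries H6. The ring carbon next to C6 bears two difluoromethyl groups. Reading across to the right side, H6-O7 forms, H6-C6 breaks and C2-Se1 breaks. Se1-O7 drops to a single bond, and C6-C2 rises to a double bond. The four-membered ring survives in the alkene on the right, and the methyl group stays on selenium. The step drawn here, read from left to right, is a selenoxide syn elimination.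

The saddle point and the minima on both sides were optimised at B3LYP-D3(BJ)/def2-SVP, and each other level is a single point on those geometries. This discussion concerns this one saddle point and these three levels alone. How high is the barrier at the level of the optimisation? What do the two single-point levels give for the same saddle point? And how far does each lie from the first figure?

What follows is electronic energy at B3LYP-D3(BJ)/def2-SVP in the gas phase, with each barrier counted from the reactant at its lowest located minimum, wherever nothing else is named. On that footing the calculation finds a barrier of 21.7 kcal/mol at B3LYP-D3(BJ)/def2-SVP in the gas phase, in electronic energy, above the reactant at its lowest located minimum. Changing the basis set alone leads to a barrier of 25.7 kcal/mol at B3LYP-D3(BJ)/def2-TZVP//B3LYP-D3(BJ)/def2-SVP in the gas phase, in electronic energy, above the reactant at its lowest located minimum. A single point with a different functional on that basis set yields a barrier of 30.7 kcal/mol at ωB97X-D/def2-TZVP//B3LYP-D3(BJ)/def2-SVP in the gas phase, in electronic energy, above the reactant at its lowest located minimum.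

The balance between the two sides of the step is a separate question. In the same order of levels, the calculation assigns the step a reaction energy of 10.3 kcal/mol at B3LYP-D3(BJ)/def2-SVP in the gas phase, in electronic energy, between the separate, relaxed molecules of the two sides. Second comes a reaction energy of 9.7 kcal/mol at B3LYP-D3(BJ)/def2-TZVP//B3LYP-D3(BJ)/def2-SVP in the gas phase, in electronic energy, between the separate, relaxed molecules of the two sides. Third stands a reaction energy of 10.9 kcal/mol at ωB97X-D/def2-TZVP//B3LYP-D3(BJ)/def2-SVP in the gas phase, in electronic energy, between the separate, relaxed molecules of the two sides.

The barriers can now be set against the level of the optimisation, again in the same order. For the change of basis set, going from B3LYP-D3(BJ)/def2-SVP to B3LYP-D3(BJ)/def2-TZVP//B3LYP-D3(BJ)/def2-SVP, in electronic energy in the gas phase, raises the barrier, counted from the reactant at its lowest located minimum, by 4.0 kcal/mol. For the change of both functional and basis set, going from B3LYP-D3(BJ)/def2-SVP to ωB97X-D/def2-TZVP//B3LYP-D3(BJ)/def2-SVP, in electronic energy in the gas phase, raises the barrier, counted from the reactant at its lowest located minimum, by 9.0 kcal/mol.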